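Bonds first, straight off the drawing of the step: `C=C1C(c2cc[c:6]([I:4])cc2)=CC(=O)N1c1ccc(C(F)(F)F)cc1.[Cu:3]<-1([N:1]2CCCC2=[O:2])<-[NH:5](CC[NH]1C)C>>[Cu:3]<-1([c:6]2ccc(C3C(N(c4ccc(cc4)C(F)(F)F)C(C=3)=O)=C)cc2)([N:1]2CCCC2=[O:2])(<-[NH](CC[NH:5]1C)C)[I:4]`. In the drawing Cu3-C6 and Cu3-I4 form, and C6-I4 breaks. The step is the cleavage of an aryl-halogen bond at a neutral copper complex, an oxidative addition. Now the partners, one at a time, starting with the organic one. Its aryl ring holds I4 through C6, and at the opposite ring position it hangs on a lactam ring. That lactam also carries a methylidene group and, on its nitrogen, a phenyl ring with a trifluoromethyl group. Then the metal. In the starting complex Cu3 bears dimethylethylenediamine and a deprotonated pyrrolidinone. A neural network potential named OrbMol v2 gave both energies and geometries. N1 is the ring nitrogen of that pyrrolidinone and O2 its carbonyl oxygen, while H5 sits on an amine nitrogen of the diamine. Both diamine nitrogens hold on to Cu3 in the start and end drawings, and N1 stays on Cu3 in both as well. The atoms to watch are Cu3, C6 and I4, with H5 and O2 as a side story.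

The drawing leaves a few things open. How do the partners sit at the start, apart or together? At the start the two molecules form a single complex. Does the iodine already touch the copper there? The aryl halide is not yet bound to Cu3 at the start, and its approach is part of the climb. Which spin state do the calculated points carry? All three points were computed with paired spins, as a singlet.

Now the shape, beginning with the bond that breaks. C6-I4 is 2.52 Å at the transition state, against 2.09 Å in the reactant form and 3.09 Å in the product form. On to the new bonds at the metal. At the saddle point Cu3-C6 is 1.98 Å, in the product form 1.91 Å. Cu3-I4 is 2.49 Å in the transition state and 2.51 Å in the product form. Next, the geometry around Cu3. The angle C6-Cu3-I4 is 68° at the transition state and 87° in the product form. The angle N1-Cu3-C6 runs from 90° in the transition state to 82° in the product form. Cu3-N1 moves from 1.99 Å at the transition state to 1.92 Å in the product form. And what happens between the diamine and the pyrrolidinone, does H5 stay near O2 along the path? The distance H5···O2 passes from 2.1 Å in the reactant form to 1.9 Å at the saddle point and to 2.0 Å in the product form.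

Energies last. OrbMol v2 imitates ωB97M-V/def2-TZVPD; a small network trained at this level on like steps corrected its electronic energies. The electronic energies hold no zero-point energy. Numbers mean gas-phase electronic energy, measured from the first minimum. The step carries a barrier that comes to 12.1 kcal/mol. Just one starting conformer and arrangement of the partners was followed. The end lies 8.8 kcal/mol above the start. From the product form, the profile gives 3.3 kcal/mol for the reverse step. The earlier and later steps of the cycle were left out. At the end of this step one nitrogen of the chelating ligand is held only loosely by copper.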